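Start with what sits at the reacting carbons, reading it off the drawing: `Fc1cc(F)cc([C:10]2=[CH:1][CH2:9][CH:5]=[CH:2][CH2:4]2)c1>>Fc1cc(F)cc(-[c:10]2[cH:1][cH:9][cH:5][cH:2][cH:4]2)c1.[H][H]`. As drawn, from left to right, this step is a loss of dihydrogen from a cyclohexa-1,4-diene to an arene.

The reactant `Fc1cc(F)cc([C:10]2=[CH:1][CH2:9][CH:5]=[CH:2][CH2:4]2)c1` is a six-membered carbon ring with two double bonds, C1-C10 and C2-C5. The two ring methylene carbons, C9 and C4, each lie between those double bonds. C9 has C1 and C5 as neighbours, and each of these carries one hydrogen. C4 has C2 and C10 as neighbours: C2 carries one hydrogen, and C10 bears the aryl group, a phenyl ring with two fluorine atoms, both meta to the bond that links this ring to C10. The products are the biaryl `Fc1cc(F)cc(-[c:10]2[cH:1][cH:9][cH:5][cH:2][cH:4]2)c1` and dihydrogen, `[H][H]`. The leaving atoms are H9 from C9 and H4 from C4: H9-C9 and C4-H4 break, and H9-H4 forms. C9-C1, C9-C5, C10-C4 and C4-C2 gain double-bond character, and C1-C10 and C2-C5 become ring bonds of the arene.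

Barriers are heights above the reactant at its lowest located minimum; the structures are the gas-phase ones throughout, and a solvent model is laid on them in single-point calculations; every barrier here is an electronic energy at B3LYP-D3(BJ)/def2-SVP. The barrier of this step is 46.3 kcal/mol in the gas phase, 46.1 kcal/mol in a conductor-like polarizable continuum model of acetonitrile, and the shift is -0.2 kcal/mol. Across the 117 steps counted in this class, the median shift of the barrier is -0.3 kcal/mol; eight of ten lie between -0.5 kcal/mol and -0.1 kcal/mol; this step is one of the counted; it lies within that span. With a further step of the class in view, the class's rule gives that step's barrier in the conductor-like model of acetonitrile as the one in the gas phase less 0.3 kcal/mol, in most cases within 0.2 kcal/mol, the span's greatest distance from the median; the margin takes up the spread of the shift: how near a continuum model comes to a real solvent is another matter; the margin of this class is larger than half of its median shift (0.2 kcal/mol against 0.3 kcal/mol): in eight of ten counted steps the barrier shifts the same way, by -0.5 kcal/mol at one end and -0.1 kcal/mol at the other. For the step at hand, 46.3 kcal/mol less 0.3 kcal/mol gives 46.0 kcal/mol; in the conductor-like model of acetonitrile the calculation finds 46.1 kcal/mol, a distance of 0.1 kcal/mol, inside the margin; had nothing been taken off, 0.2 kcal/mol would lie between the two.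

How often such an estimate holds was counted on some computed cases of the class; for further cases it may hold less often.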